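`N[C:1](=O)[NH:7]C(=O)O[N:6]=[CH2:4]`

The bonds to be made are C4-N7 and N6-C1, and the bond to be broken is N7-C1, all in this reaction: `N[C:1](=O)[NH:7]C(=O)O[N:6]=[CH2:4]>>N[C:1](=O)[N:6]1OC(=O)[NH:7][CH2:4]1`. By its class are meant the steps of two public data sets, computed anew, that share its pattern of bonds formed, broken and changed in order between the same elements.

The reactant is one open chain with no ring in it. At one end stands an amino group with two hydrogens, attached to the carbonyl carbon C1. C1 also carries its carbonyl oxygen and is joined to N7. N7 bears one hydrogen and links on to a second carbonyl carbon, so this nitrogen sits between two carbonyl groups. The second carbonyl carbon is joined to a single-bonded oxygen, and that oxygen is joined to N6. N6 has a double bond to C4, a methylene end with two hydrogens and nothing else on it.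

One molecule goes in and one comes out, with the same atoms, and every hydrogen stays on the atom that holds it in the reactant. The unit made of the amino group, C1 and its carbonyl oxygen changes nitrogen: N7-C1 breaks and N6-C1 forms. N7 gets C4 as its new partner, as C4-N7 forms. C4-N6 drops to a single bond. At the saddle point, the four reacting atoms C1, N7, C4 and N6 form a ring of four atoms.

The product has a new five-membered ring, closed by the new bond between C4 and N7. In it, C4 is a methylene carbon between two nitrogens, N7 has its hydrogen, and N6 bears the outside carbonyl group of C1 with its amino group.

Gas phase, electronic energies, barriers from the minimum at the reactant end of the path; the geometries come from B3LYP-D3(BJ)/def2-SVP. The barrier of this step: 65.9 kcal/mol at B3LYP/def2-SVP; 63.1 kcal/mol at B3LYP-D3(BJ)/def2-SVP; the move, -2.8 kcal/mol. Eight of ten of the 101 steps of its class computed alike show a move between -1.7 kcal/mol and +0.2 kcal/mol, with a median of -0.6 kcal/mol: this step lies under the lower end of that span. For a next step of this class computed alike: add the class's median to the barrier at B3LYP/def2-SVP and allow for 1.1 kcal/mol: in eight of ten or more of these steps the sum lay that near the barrier at B3LYP-D3(BJ)/def2-SVP. This step's own sum, 65.3 kcal/mol, misses its barrier at B3LYP-D3(BJ)/def2-SVP by 2.2 kcal/mol: more than the allowance; taken as it is, the barrier at B3LYP/def2-SVP misses that at B3LYP-D3(BJ)/def2-SVP by 2.8 kcal/mol; this step is itself among the 101 steps counted.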